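Start with who sits where in `Brc1ccc([CH:1]=[CH2:4])cc1.C[C:6](=[O:3])[O:10][OH:9]>>Brc1ccc([C@H:1]2[CH2:4][O:9]2)cc1.C[C:6]([OH:3])=[O:10]`. C1 carries the bromophenyl ring, with the bromine para to it, and C4 is the bare methylene end of the vinyl group. On the other partner, O9 holds H9 and is bound to O10; O10 sits on C6, and C6 also holds the carbonyl oxygen O3 and a methyl group. The step drawn here, read from left to right, is an epoxidation of an alkene by a peracid (the Prilezhaev reaction).

Bookkeeping from the drawing: O9 parts from O10 and ends up bound to both C1 and C4, so C4-O9 and C1-O9 form and O9-O10 breaks. H9 goes from O9 to O3: O9-H9 breaks and H9-O3 forms. The product has a three-membered ring of C1, C4 and O9. C4-C1 drops to a single bond, C6-O3 drops to a single bond, and O10-C6 rises to a double bond.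

The saddle point and the minima on both sides were optimised at B3LYP-D3(BJ)/def2-SVP; every other level here is a single point on those structures. How high is the barrier where the structures were optimised? What do the other levels give for this saddle point? And what about the reaction energy? What follows is electronic energy at B3LYP-D3(BJ)/def2-SVP in the gas phase, with each barrier counted from the separated molecules, wherever nothing else is named. The calculation finds a barrier of 12.6 kcal/mol at B3LYP-D3(BJ)/def2-SVP in the gas phase, in electronic energy, above the separated molecules. The first single point brings a barrier of 16.3 kcal/mol at PBE0-D3(BJ)/def2-SVP//B3LYP-D3(BJ)/def2-SVP in the gas phase, in electronic energy, above the separated molecules. Its companion carries a barrier of 17.0 kcal/mol at PBE0-D3(BJ)/def2-TZVP//B3LYP-D3(BJ)/def2-SVP in the gas phase, in electronic energy, above the separated molecules. Then there is a barrier of 26.1 kcal/mol at M06-2X/6-31G(d)//B3LYP-D3(BJ)/def2-SVP in the gas phase, in electronic energy, above the separated molecules. The last single point returns a barrier of 25.0 kcal/mol at ωB97M-V/def2-TZVP//B3LYP-D3(BJ)/def2-SVP in the gas phase, in electronic energy, above the separated molecules.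

Now the two sides of the step as separate molecules. Where the structures were optimised, the step has a -46.0 kcal/mol reaction energy at B3LYP-D3(BJ)/def2-SVP in the gas phase, in electronic energy, between the separate, relaxed molecules of the two sides. In the same order of levels come a -51.5 kcal/mol reaction energy at PBE0-D3(BJ)/def2-SVP//B3LYP-D3(BJ)/def2-SVP in the gas phase, in electronic energy, between the separate, relaxed molecules of the two sides and a -48.9 kcal/mol reaction energy at PBE0-D3(BJ)/def2-TZVP//B3LYP-D3(BJ)/def2-SVP in the gas phase, in electronic energy, between the separate, relaxed molecules of the two sides. The remaining two are a -52.8 kcal/mol reaction energy at M06-2X/6-31G(d)//B3LYP-D3(BJ)/def2-SVP in the gas phase, in electronic energy, between the separate, relaxed molecules of the two sides and a -48.6 kcal/mol reaction energy at ωB97M-V/def2-TZVP//B3LYP-D3(BJ)/def2-SVP in the gas phase, in electronic energy, between the separate, relaxed molecules of the two sides.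

Back to the saddle point, for the shift at each level, in the same order. Set against B3LYP-D3(BJ)/def2-SVP, PBE0-D3(BJ)/def2-SVP//B3LYP-D3(BJ)/def2-SVP raises the barrier, counted from the separated molecules, by 3.7 kcal/mol; both barriers are in electronic energy in the gas phase. Next, set against B3LYP-D3(BJ)/def2-SVP, PBE0-D3(BJ)/def2-TZVP//B3LYP-D3(BJ)/def2-SVP raises the barrier, counted from the separated molecules, by 4.4 kcal/mol; both barriers are in electronic energy in the gas phase. For the third single point, set against B3LYP-D3(BJ)/def2-SVP, M06-2X/6-31G(d)//B3LYP-D3(BJ)/def2-SVP raises the barrier, counted from the separated molecules, by 13.5 kcal/mol; both barriers are in electronic energy in the gas phase. And for the last one, set against B3LYP-D3(BJ)/def2-SVP, ωB97M-V/def2-TZVP//B3LYP-D3(BJ)/def2-SVP raises the barrier, counted from the separated molecules, by 12.4 kcal/mol; both barriers are in electronic energy in the gas phase.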